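Question: in the step `O=C(C(F)(F)F)[CH:6]=[CH2:5].C[C:10](=[O:2])[O:9][OH:3]>>O=C(C(F)(F)F)[C@H:6]1[CH2:5][O:3]1.C[C:10]([OH:2])=[O:9]`, which bonds are made and which are broken, and what margin belongs on a further step of its class?

The step drawn here, read from left to right, is an epoxidation of an alkene by a peracid (the Prilezhaev reaction).

Three bonds have to be made, C5-O3, C6-O3 and H3-O2, and two have to be broken, O3-H3 and O3-O9. The alkene partner `[CH2:5]=[CH:6]C(=O)C(F)(F)F` is a vinyl ketone whose carbonyl carbon carries a trifluoromethyl group. Its C5-C6 double bond joins a methylene end, C5, to C6, which bears one hydrogen and the carbonyl group. The peracid `C[C:10](=[O:2])[O:9][OH:3]` is peracetic acid: O3 carries H3 and is bonded to O9, and O9 is bonded to C10, which also bears the methyl group and the double-bonded O2. On the product side, O3 has passed from O9 to the two alkene carbons, and C5-C6 drops to a single bond. The new ketone `O=C([C@H:6]1[CH2:5][O:3]1)C(F)(F)F` is an epoxide, its ring made of three atoms, two carbons and one oxygen, with the trifluoroacetyl group on a ring carbon. H3 passes from O3 to O2. The second product `C[C:10](=[O:9])[OH:2]` is acetic acid, in which C10-O2 drops to a single bond and O9-C10 rises to a double bond.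

The energies are electronic, in the gas phase; both levels are run on one set of geometries, from B3LYP-D3(BJ)/def2-SVP; each reaction energy is taken between the separate, relaxed molecules of the two sides. At B3LYP-D3(BJ)/def2-SVP this step's reaction energy is -42.6 kcal/mol; at B3LYP-D3(BJ)/def2-TZVP it is -40.4 kcal/mol; the shift is +2.2 kcal/mol. Over 503 counted steps of this class, the shift has a median of +2.8 kcal/mol, eight of ten from +2.3 kcal/mol to +3.4 kcal/mol; this step is among those counted and lies under that span. For a further step in this class, the class's rule gives that step's reaction energy at B3LYP-D3(BJ)/def2-TZVP as the one at B3LYP-D3(BJ)/def2-SVP plus 2.8 kcal/mol, usually to within 0.6 kcal/mol (how far that span reaches from its median); what the margin covers is the shift's spread among the counted steps, not the error of either level. This step by the rule: -42.6 kcal/mol plus 2.8 kcal/mol comes to -39.8 kcal/mol; the calculation at B3LYP-D3(BJ)/def2-TZVP has -40.4 kcal/mol, a gap of 0.6 kcal/mol, inside the margin; a step beyond the span's end nearer the median can still lie inside the margin, which is the span's longer side.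

How often such an estimate holds was counted on some computed cases of the class; for further cases it may hold less often.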